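Which groups sit at the reacting atoms of `C[C:1]([O:4][CH2:8][CH:5]=[CH2:3])=[S:7]>>C[C:1](=[O:4])[S:7][CH2:3][CH:5]=[CH2:8]`? On the left, C1 carries a methyl group, a double bond to S7 and a single bond to O4. O4 links C1 to the allyl chain, in which C8 is a methylene carbon, C5 bears one hydrogen and C3 is the terminal methylene end of the C5-C3 double bond.

The step drawn here, read from left to right, is a concerted [3,3] rearrangement of an O-allylic thiono compound to the S-allylic thiolo compound.

What is new in the product? S7-C3 forms and O4-C8 breaks, so the allyl chain hangs on S7 through C3 and C8 becomes its terminal methylene end. C1-O4 rises to a double bond and S7-C1 drops to a single bond. C5-C3 drops to a single bond and C8-C5 rises to a double bond.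

What shape do the reacting atoms take at the saddle point? They form a ring of six atoms, a chair.

Counted from the reactant at its lowest located minimum: electronic energies, gas phase, geometries from B3LYP-D3(BJ)/def2-SVP throughout. At M06-2X/def2-TZVP this step's barrier is 35.5 kcal/mol, at ωB97M-V/def2-TZVP 34.8 kcal/mol: a move by -0.7 kcal/mol. The 201 steps of its class computed alike show -1.1 kcal/mol in the median for that change, eight of ten between -1.5 kcal/mol and -0.6 kcal/mol: this step lies inside that span. Add the class's median to a barrier at M06-2X/def2-TZVP: in eight of ten or more of these steps the sum lay within 0.5 kcal/mol of the barrier at ωB97M-V/def2-TZVP; on a next step of the class allow for as much. This step's own barriers, 35.5 kcal/mol at M06-2X/def2-TZVP and 34.8 kcal/mol at ωB97M-V/def2-TZVP, differ by 0.7 kcal/mol; once the median is added the distance is 0.4 kcal/mol (the sum: 34.4 kcal/mol): within the allowance. This step is itself among the 201 steps counted.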